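We write the reaction on the board: `O=[CH:1][CH2:2][C:6]#[CH:8]>>O=[CH:1][CH:8]=[C:6]=[CH2:2]`. The forecaster thought of the formyl carbon C1 as a group on the move from one end of a three-carbon propargyl unit to the other.

Let us read the drawing slowly. On the left, C1 carries the oxygen and is joined to the methylene carbon C2. C2 is joined to C6, and C6 is triply bonded to the terminal carbon C8. On the right, C1 is joined to C8, and C2 has become a terminal methylene group. So C1-C2 breaks and C1-C8 forms, while C2-C6 rises to a double bond. The two cumulated double bonds of an allene now run from C8 through C6 to C2, and the carbonyl group stays as it was drawn.

What height did that picture lead to? The forecaster pictured one concerted shift across the unsaturated frame. It assumed that the carbonyl oxygen would give no help. It reasoned that the shift would pass through a four-membered cycle of C1, C2, C6 and C8. The forecaster argued that such a cycle would offer no favourable orbital pathway if the shift ran suprafacially with retention. The transition state should therefore carry a good deal of diradical character. The migrating carbon would be loosely attached to both termini, and the propargyl part would resemble a propargyl radical. The formyl group should help to stabilise the radical centre on C1, and the propargyl fragment should spread its unpaired electron over C2, C6 and C8. The forecaster concluded that these two effects would keep the barrier below that of a bare alkyl shift.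

The look of the transition state came from the two ends of the step. The forecaster judged the two molecules to be of similar stability. It reasoned that the allene would be a little less stable in itself, and that conjugation of the new double bond with the carbonyl would compensate. The forecaster inferred that a nearly balanced step would give a symmetric, central transition state, and that C1-C2 and C1-C8 would both stretch to roughly the same long distance.

Now we bring in the numbers, and we begin by fixing what an energy means here: barriers are counted from the minimum at the reactant end of the path; unless something else is named they are given in electronic energy, in the gas phase, at ωB97M-V/def2-TZVP//B3LYP-D3(BJ)/def2-SVP.

How high is the climb? The calculation gives a barrier of 58.1 kcal/mol in electronic energy above the minimum at the reactant end of the path at ωB97M-V/def2-TZVP//B3LYP-D3(BJ)/def2-SVP in the gas phase. The blind forecast of 60.0 kcal/mol for the barrier in electronic energy above the minimum at the reactant end of the path at ωB97M-V/def2-TZVP//B3LYP-D3(BJ)/def2-SVP in the gas phase was 1.9 kcal/mol too high, which counts as a hit.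

Across the whole step we have a -4.4 kcal/mol reaction energy in electronic energy between the minima at the two ends of the path at ωB97M-V/def2-TZVP//B3LYP-D3(BJ)/def2-SVP in the gas phase. At this level the step runs further downhill than the forecaster's guess of similar stability suggested. Turning to the form of the path, the path runs in one stage, with a single imaginary frequency of 692i cm-1.

Next we draw the two bonds at the heart of the shift. Take C1-C2, the bond that breaks. The optimised structures have C1-C2 measuring 1.53 Å at the reactant end of the path and C1-C2 measuring 2.08 Å at the transition state. The forecast of 2.15 Å for C1-C2 was 0.07 Å too long, which counts as a hit.

Now we move across the board to C1-C8, the new bond. Here the computed geometries have C1-C8 measuring 1.49 Å at the product end of the path and C1-C8 measuring 2.03 Å at the transition state. The forecast of 2.15 Å for C1-C8 was 0.12 Å too long, which counts as a hit. Side by side, C1-C8 at the transition state, 2.03 Å, is shorter than C1-C2, 2.08 Å.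

Lengths are one ruler, and we want a second one for the electrons: bond orders are Wiberg bond orders in the IAO basis and charges are IAO charges, at B3LYP-D3(BJ)/def2-SVP. On this scale the two bonds stand as C1-C8 with a bond order of 0.39 at the transition state and C1-C2 with a bond order of 0.40. The frame that carries the shift comes next, so we look at C2-C6 and C6-C8. There we have C2-C6 with a bond order of 1.34 and C6-C8 with a bond order of 2.25.

We can also write a charge beside each carbon of the moving framework. The formyl carbon has 0.28 e on C1 at the reactant end of the path and 0.30 e on C1 at the transition state. The methylene carbon carries -0.31 e on C2 at the reactant end of the path and -0.38 e on C2 at the transition state. The alkyne end has -0.22 e on C8 at the reactant end of the path and -0.27 e on C8 at the transition state.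

The motion across the barrier top is worth a line of its own: of the stretching of the two forming and breaking bonds in the imaginary mode, C1-C8 makes up 54%, and of the stretching of the two forming and breaking bonds in the imaginary mode, C1-C2 makes up 46%.

Last, we mark how far each bond has travelled. C1-C8 has made 36% of its change in bond order at the transition state, and C1-C2 has made 60% of its change in bond order. At the transition state, C1-C8 is less advanced than C1-C2. On average the two forming and breaking bonds stand at 48% of their change in bond order at the transition state, with a synchronicity of 0.75 at the transition state. As for the position along the path, the blind forecast that the transition state would be central holds: this is a central transition state.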